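What can be read off the drawing before any number is asked for? The reactant is `C[CH2:4][CH:2](O)[CH:3](N)[CH:9]=O`. C2 carries a hydroxyl group and the ethyl group whose methylene carbon is C4. Its neighbour C3 carries an amino group and the aldehyde carbon C9. The products are `N/[CH:3]=[CH:2]/O` and `C[CH2:4][CH:9]=O`. The ethyl group ends up on the aldehyde carbon, and the two substituted carbons stay joined to each other. Three bonds have to be named: C4-C9 forms, C2-C4 breaks, C3-C9 breaks. C2-C3 rises to a double bond. At the transition state the reacting atoms C2, C3, C9 and C4 make up a ring of four.

What would one say from the drawing alone? A forecaster who saw only the structures reasoned that a saturated carbon bridging two centres would be costly by its nature. It reasoned that the hydroxyl group, the amino group and the carbonyl group could only trim this cost, and it guessed the barrier on these grounds. The forecaster argued that cutting the ethyl carbon off C2 with no new partner in sight would leave an unstabilised fragment, so it expected the new bond to C9 to change before the old bond to C2. The forecaster thought that the trade of two sigma bonds for one sigma and one pi bond should put the transition state late. It reasoned that the staggered timing would make the path run in two stages.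

To test any of this, conventions must be fixed. For the energies, what follows is electronic energy at B3LYP-D3(BJ)/def2-SVP in the gas phase wherever nothing else is named, with each barrier counted from the minimum at the reactant end of the path. For the bonds, by bond order is meant the Wiberg bond order in the IAO basis, by charge the IAO charge.

Where do the three bonds stand on the way up, and what has been paid there? On the reactant side of the summit, 24% into the stretch of the path in which the bonds change, the electronic energy at B3LYP-D3(BJ)/def2-SVP in the gas phase stands at 57.7 kcal/mol above the minimum at the reactant end of the path; C4-C9 is 2.23 Å long (bond order 0.16), C2-C4 is 2.12 Å long (0.68), C3-C9 is 1.53 Å long (0.92).

How high is the summit itself? The path tops out at a barrier in electronic energy above the minimum at the reactant end of the path at B3LYP-D3(BJ)/def2-SVP in the gas phase that comes to 76.9 kcal/mol. A second level on the same geometry yields a barrier in electronic energy above the minimum at the reactant end of the path at ωB97M-V/def2-TZVP//B3LYP-D3(BJ)/def2-SVP in the gas phase that comes to 80.9 kcal/mol. On the height, the blind forecast of 58.0 kcal/mol for the barrier in electronic energy above the minimum at the reactant end of the path at B3LYP-D3(BJ)/def2-SVP in the gas phase lies 18.9 kcal/mol under the calculated value.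

Where in the course of the bond changes does this summit lie? The transition state comes at 48% of the stretch of the path in which the bonds change. The blind forecast that the transition state would be late does not hold: judged by how far the bond changes have come, the transition state is central.

What remains to be done beyond the summit? The bond to watch is the one that ties the aldehyde carbon to the amino-bearing carbon. On the product side, 77% into the stretch of the path in which the bonds change, the electronic energy at B3LYP-D3(BJ)/def2-SVP in the gas phase stands at 50.3 kcal/mol above the minimum at the reactant end of the path; C4-C9 is 1.60 Å long (bond order 0.93), C2-C4 is 2.51 Å long (0.01), C3-C9 is 1.94 Å long (0.34).

Which bonds can be ranked along the path? The calculation allows a statement about C3-C9: along the path C3-C9 lags behind C4-C9, and along the path C3-C9 lags behind C2-C4. For the pair that exchanges the ethyl carbon, the midpoints can be quoted: C4-C9 reaches half of its change at 46% of the stretch of the path in which the bonds change, while C2-C4 reaches half of its change at 36% of that stretch. As to that pair, the blind forecast that C4-C9 would change before C2-C4 along the path has the numbers leaning against it: they put C2-C4 ahead, though not by enough on every measure for a firm call.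

One question is left, the number of stages. Regarding the form of the path, the forecast that the path would run in two stages does not hold: the path runs in one stage.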